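`CC(=O)[CH:9]=[N+:6]=[N-:7].CCO[C:3](C)=[CH2:8]`

Student: How high is the barrier when these two molecules close up to a ring, and what does the transition state look like?

Tutor: Let us begin where a forecaster began who saw only the drawn structures. The forecaster thought at once of a cycloaddition in which both new bonds close in one event. It reasoned that the ketone group on C9 would pull density out of its molecule and bring its empty orbital down. It reasoned that the ethoxy group on C3 would push density into the alkene and bring its filled orbital up. The forecaster concluded that filled orbital and empty orbital should pair up. From that match it expected a moderate barrier for a reaction between two molecules. For the bond lengths, the forecaster argued that the methylene end C8 should be the nucleophilic end of the alkene, and that C9 should carry the larger lobe on the other molecule. It therefore expected C9-C8 to be the shorter of the two contacts. The forecaster thought that C3 would be the carbon that takes up positive charge, and it expected N7-C3 to stay the longer contact. With the two bonds at such unequal stages, the forecaster judged that the transition state should be central.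

Now read the structures yourself before any number comes in. To fix the names, partner A is `CC(=O)[CH:9]=[N+:6]=[N-:7]`, which bears N6, N7 and C9, and partner B is `[CH2:8]=[C:3](C)OCC`, which bears C3 and C8. The whole change is `CC(=O)[CH:9]=[N+:6]=[N-:7].CCO[C:3](C)=[CH2:8]>>CCO[C@@:3]1(C)[N:7]=[N:6][C@@H:9](C(C)=O)[CH2:8]1`. Two bonds form, C9-C8 and N7-C3. The product `CCO[C@:3]1(C)[CH2:8][C@H:9](C(C)=O)[N:6]=[N:7]1` holds a ring of five atoms as drawn, made of C3, N7, N6, C9 and C8. In that ring the link between N6 and N7 is drawn as a double bond. C3 keeps its ethoxy group and its methyl group, and C9 keeps its acetyl group.

Geometry comes next. In the optimised saddle point the reacting atoms form a ring of five atoms, and the carbonyl of the acetyl group is s-trans to the C9-N6 double bond. There the carbon-carbon contact appears as C9-C8 measuring 2.19 Å at the transition state. The forecast of 2.20 Å for C9-C8 came out 0.01 Å too long, which counts as a hit. The other contact, between nitrogen and carbon, appears as N7-C3 measuring 2.28 Å. On this second distance, the forecast of 2.60 Å for N7-C3 came out 0.32 Å too long. For scale, the finished ring has C9-C8 measuring 1.54 Å at the product end of the path and N7-C3 measuring 1.51 Å.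

How far have the bonds come at that point? A word on terms: by bond order is meant the Wiberg bond order in the IAO basis, by charge the IAO charge, at B3LYP-D3(BJ)/def2-SVP. For the carbon-carbon bond, C9-C8 has made 38% of its change in bond order at the transition state, and for its companion, N7-C3 has made 31% of its change in bond order. On average the two forming bonds stand at 35% of their change in bond order. As to where the saddle point lies on the way, the blind forecast that the transition state would be central does not hold: this is an early transition state.

You may also ask which way charge moves between the two molecules. In the calculation partner A has taken up 0.05 e of charge at the transition state. For the orbitals, the gap from the HOMO of partner B to the LUMO of partner A at B3LYP-D3(BJ)/def2-SVP, 3.8 eV, is smaller than the gap from the HOMO of partner A to the LUMO of partner B at B3LYP-D3(BJ)/def2-SVP, 7.7 eV.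

That leaves your question about the height. One convention beforehand: energies are given in free energy (low modes after Grimme, 1 M) at ωB97M-V/def2-TZVP//B3LYP-D3(BJ)/def2-SVP in the gas phase, unless something else is named, and a barrier is counted from the complex of the two partners. What it costs to bend each molecule into its shape at the saddle point can be told apart: the electronic distortion energy of partner B at B3LYP-D3(BJ)/def2-SVP in the gas phase, 13.7 kcal/mol, is smaller than that of partner A, 25.0 kcal/mol. Set against this cost stands an electronic interaction energy of -19.4 kcal/mol between the two distorted partners at the transition state at B3LYP-D3(BJ)/def2-SVP in the gas phase. Across the whole step the calculation finds a reaction energy of -21.9 kcal/mol in free energy (low modes after Grimme, 1 M) between the minima at the two ends of the path at ωB97M-V/def2-TZVP//B3LYP-D3(BJ)/def2-SVP in the gas phase. The climb itself comes out as a barrier of 27.8 kcal/mol in free energy (low modes after Grimme, 1 M) above the complex of the two partners at ωB97M-V/def2-TZVP//B3LYP-D3(BJ)/def2-SVP in the gas phase. The blind forecast of 22.0 kcal/mol for the barrier in free energy (low modes after Grimme, 1 M) above the complex of the two partners at ωB97M-V/def2-TZVP//B3LYP-D3(BJ)/def2-SVP in the gas phase came out 5.8 kcal/mol too low.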